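Take the step as drawn: `COC(=O)C[C:9]#[N+:3][S-:4].CNC(=O)[CH:8]=[CH2:1]>>CNC(=O)[C@H:8]1[S:4][N:3]=[C:9](CC(=O)OC)[CH2:1]1`. What sits on the reacting atoms? C9 is triply bonded to N3 and carries a methylene that leads to the methyl ester group. N3 bears a formal positive charge and holds the terminal S4, which bears a formal negative charge. On the other partner, C8 carries the methylamide group, while C1 is a bare methylene end.

As drawn, from left to right, this step is a 1,3-dipolar cycloaddition of a nitrile sulfide to an alkene.

Two bonds form, C9-C1 and S4-C8, while C1-C8 drops to a single bond and C9-N3 drops to a double bond. The product as drawn holds a five-membered ring.

What could be said of the energy before any calculation? The forecaster reasoned that a weakly bound, high-energy dipole would react easily with an electron-poor alkene. The forecaster reasoned that the step would turn pi bonds into new single bonds and remove the charge separation of the dipole, and it concluded that the step should be strongly downhill.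

A barrier means nothing until its kind and its zero are named. Energies are given in electronic energy at ωB97M-V/def2-TZVP//B3LYP-D3(BJ)/def2-SVP in the gas phase, unless something else is named, and a barrier is counted from the separated molecules.

How high, then, is the climb? The calculation finds a 4.1 kcal/mol barrier in electronic energy above the separated molecules at ωB97M-V/def2-TZVP//B3LYP-D3(BJ)/def2-SVP in the gas phase. The blind forecast of 11.0 kcal/mol for the barrier in electronic energy above the separated molecules at ωB97M-V/def2-TZVP//B3LYP-D3(BJ)/def2-SVP in the gas phase lies 6.9 kcal/mol over the calculated value.

Is the bare electronic figure enough? Zero-point motion brings a 5.6 kcal/mol barrier in electronic energy with zero-point energy above the separated molecules at ωB97M-V/def2-TZVP//B3LYP-D3(BJ)/def2-SVP in the gas phase. Thermal terms then give a 4.9 kcal/mol barrier in enthalpy above the separated molecules at ωB97M-V/def2-TZVP//B3LYP-D3(BJ)/def2-SVP in the gas phase.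

The next quantity is the one that enters the rate of a step: the cost of reaching the saddle point with thermal motion and disorder counted in. The harmonic treatment yields a 19.5 kcal/mol barrier in free energy (harmonic, 1 atm) above the separated molecules at ωB97M-V/def2-TZVP//B3LYP-D3(BJ)/def2-SVP in the gas phase. How much hangs on the soft modes? A separate handling of them yields a 20.1 kcal/mol barrier in free energy (low modes after Grimme, 1 atm) above the separated molecules at ωB97M-V/def2-TZVP//B3LYP-D3(BJ)/def2-SVP in the gas phase. And the standard state? For the harmonic treatment the other choice yields a 17.7 kcal/mol barrier in free energy (harmonic, 1 M) above the separated molecules at ωB97M-V/def2-TZVP//B3LYP-D3(BJ)/def2-SVP in the gas phase. With the soft modes handled as before, it yields an 18.2 kcal/mol barrier in free energy (low modes after Grimme, 1 M) above the separated molecules at ωB97M-V/def2-TZVP//B3LYP-D3(BJ)/def2-SVP in the gas phase.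

From where is the climb counted? Every figure so far starts from the separated molecules. The complex of the two partners offers a second zero, and from it the calculation has an 18.6 kcal/mol barrier in electronic energy above the complex of the two partners at ωB97M-V/def2-TZVP//B3LYP-D3(BJ)/def2-SVP in the gas phase. The same complex carries a 19.6 kcal/mol barrier in free energy (low modes after Grimme, 1 M) above the complex of the two partners at ωB97M-V/def2-TZVP//B3LYP-D3(BJ)/def2-SVP in the gas phase.

How far apart do the two zeros lie? Counted from the complex of the two partners the barrier in electronic energy at B3LYP-D3(BJ)/def2-SVP in the gas phase is 17.7 kcal/mol higher than counted from the separated molecules. The depth of the complex is no sharp number here: in a double-zeta basis close partners borrow each other's basis functions, and that lowers both the complex and the transition state by a few kcal/mol against the separated molecules.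

Where does the step lead?

The step shows a reaction energy of -41.1 kcal/mol in electronic energy between the minima at the two ends of the path at ωB97M-V/def2-TZVP//B3LYP-D3(BJ)/def2-SVP in the gas phase. The step also shows a reaction energy of -32.4 kcal/mol in electronic energy between the minima at the two ends of the path at B3LYP-D3(BJ)/def2-SVP in the gas phase. The step reaches a reaction energy of -57.7 kcal/mol in electronic energy between the separate, relaxed molecules of the two sides at ωB97M-V/def2-TZVP//B3LYP-D3(BJ)/def2-SVP in the gas phase. The blind forecast of -52.0 kcal/mol for the reaction energy in electronic energy between the separate, relaxed molecules of the two sides at ωB97M-V/def2-TZVP//B3LYP-D3(BJ)/def2-SVP in the gas phase lies 5.7 kcal/mol over the calculated value.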